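I start with the drawing: `C1C[N+:3]([O-:7])=[CH:5]C1.C[C:4](C)=[CH:9][N+](=O)[O-]>>C[C:4]1(C)[C@@H:5]2CCC[N:3]2[O:7][C@@H:9]1[N+](=O)[O-]`. Partner A is `[O-:7][N+:3]1=[CH:5]CCC1`, which bears N3, C5 and O7, and partner B is `C[C:4](C)=[CH:9][N+](=O)[O-]`, which bears C4 and C9. I go through the atoms that react, one by one. N3 carries a formal positive charge and O7, bonded to it, a formal negative charge. N3 and C5 both belong to a five-membered ring, and C5 also bears one hydrogen. C4 bears two methyl groups. C9 bears one hydrogen and the nitro group. As drawn, from left to right, this step is a 1,3-dipolar cycloaddition of a nitrone to an alkene. Now I list the changes. Two bonds form: C5-C4 and O7-C9. C5-N3 drops to a single bond. C4-C9 drops to a single bond. A new ring closes through C5, C4, C9, O7 and N3. That leaves me with open questions. How long are the new bonds at the saddle point? Which one has come further? Which partner gives up electrons? How high is the barrier, and where does the step end? I take them as they come.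

Geometry comes next. The saddle point has 2.04 Å for C5-C4 and 2.05 Å for O7-C9 at the transition state. I need a measure beyond length. By bond order is meant the Wiberg bond order in the IAO basis, by charge the IAO charge, at B3LYP-D3(BJ)/def2-SVP. C5-C4 has made 53% of its change in bond order at the transition state. O7-C9 has made 34% of its change in bond order. Along the path O7-C9 lags behind C5-C4. I want the whole path too. The path has a single stage, and the transition state is central. Now the electrons. Partner A has given up 0.12 e of charge at the transition state, and partner B has taken up 0.12 e of charge at the transition state.

Now the height. What follows is electronic energy at ωB97M-V/def2-TZVP on geometries from B3LYP-D3(BJ)/def2-SVP in the gas phase, with each barrier counted from the complex of the two partners, wherever nothing else is named. For this step the calculation gives a barrier that comes to 21.3 kcal/mol in electronic energy above the complex of the two partners at ωB97M-V/def2-TZVP//B3LYP-D3(BJ)/def2-SVP in the gas phase. What does bending each partner cost? The electronic distortion energy of partner B at B3LYP-D3(BJ)/def2-SVP in the gas phase, 19.8 kcal/mol, is larger than that of partner A, 18.2 kcal/mol. One question remains: where does the step end? It closes with a reaction energy that comes to -23.8 kcal/mol in electronic energy between the minima at the two ends of the path at ωB97M-V/def2-TZVP//B3LYP-D3(BJ)/def2-SVP in the gas phase.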